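Two bonds have to break in `CC(C)O[C:3]1=[C:9](Cl)[CH2:6][N:5]=[N:8][CH2:2]1>>CC(C)O[C:3]([C:9](Cl)=[CH2:6])=[CH2:2].[N:5]#[N:8]`, C6-N5 and C2-N8, and no link between atoms not already bonded has to be made. As drawn, from left to right, this step is a retro-Diels-Alder loss of dinitrogen from a 3,6-dihydropyridazine to a diene. The reactant is a six-membered ring of four carbons and two nitrogens, running C3, C9, C6, N5, N8, C2, with one drawn double bond between C3 and C9 and another between N5 and N8. An isopropoxy group is bonded to C3 through its oxygen, and a chlorine is bonded to C9. C6 and C2 are methylene carbons, and each carries one of the ring nitrogens. N8-N5 rises to a triple bond, in the dinitrogen that leaves. C6-C9 rises to a double bond, and C3-C2 rises to a double bond. C9-C3 drops to a single bond. The other product is an open chain of four carbons in the order C6, C9, C3, C2, with a methylene at each end. The barriers told here are electronic energies, all at B3LYP-D3(BJ)/def2-SVP; nothing was optimised in a solvent model: the gas-phase geometries are kept, and the energy in such a model is computed on them as they are; barriers are heights above the reactant at its lowest located minimum. In the gas phase this step's barrier is 11.9 kcal/mol; in a conductor-like polarizable continuum model of toluene it is 12.0 kcal/mol, and the shift is +0.1 kcal/mol. Across the 345 steps counted in this class, the median of the shifts is +1.0 kcal/mol, and +0.5 kcal/mol to +1.2 kcal/mol is the span of eight in ten; this step belongs to those counted and lies below that span. Turning to a further step of this class, add 1.0 kcal/mol to its barrier in the gas phase to estimate the one in the conductor-like model of toluene, the margin being 0.5 kcal/mol (so far does the span reach from its median); no error of a continuum model is in that margin, only the spread of the shift. With this step's own numbers the rule reads 11.9 kcal/mol plus 1.0 kcal/mol, or 12.9 kcal/mol, beside 12.0 kcal/mol computed in the conductor-like model of toluene; the gap, 0.9 kcal/mol, lies outside the margin; with nothing added the gap would be 0.1 kcal/mol: on this step the rule does worse than leaving the barrier as it is.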